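At the reactant end of the path stand the two partners of the reaction `C=C/[CH:9]=[N+:4](/C)[CH2-:2].Cl[C:8]#[CH:3]>>C=C[C@H:9]1[N:4](C)[CH2:2][C:8](Cl)=[CH:3]1`. The step drawn here, read from left to right, is a 1,3-dipolar cycloaddition of an azomethine ylide to an alkyne. In the ylide, C9 carries a hydrogen and a vinyl group and is drawn with a double bond to N4. N4 carries a methyl group and the formal positive charge. Its third neighbour is C2, a methylene end with the formal negative charge, and N4-C2 is drawn single on both sides of the arrow. In the alkyne, C8 carries the chlorine, C3 carries the hydrogen, and C3-C8 is drawn triple.

Comparing the two sides of the arrow, two bonds must form. C9-C3 joins the carbon with the vinyl group to the carbon with the hydrogen, and C2-C8 joins the methylene end to the carbon with the chlorine. A ring of five atoms closes, made up of C9, N4, C2, C8 and C3. C9-N4 drops to a single bond, C3-C8 is drawn double in the ring, and the ring carries no formal charge. The methyl group stays on N4, the vinyl group stays on C9, and the chlorine stays on C8.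

Two conventions apply from here on. The setting, unless another is named: electronic energy, B3LYP-D3(BJ)/def2-SVP, the gas phase, with a barrier measured from the complex of the two partners. The charges are IAO charges and the bond orders are of Wiberg's kind, in the IAO basis.

How high is the barrier on the way to this ring? The calculation finds a 4.0 kcal/mol barrier in electronic energy above the complex of the two partners at B3LYP-D3(BJ)/def2-SVP in the gas phase. Beside it stands a 5.0 kcal/mol barrier in electronic energy above the complex of the two partners at ωB97M-V/def2-TZVP//B3LYP-D3(BJ)/def2-SVP in the gas phase.

Where does the transition state lie? 19% of the stretch of the path in which the bonds change lies before the transition state. The two forming bonds have made 17% of their change in bond order at the transition state, on average: by that measure (under 40% early, over 60% late) it is early; where it lies on the way, in per cent of the stretch, is another measure. Along the path the bonds change in one stage.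

What lengths and bond orders do C9-C3 and C2-C8 have further along the path? At 49% of the stretch of the path in which the bonds change, the electronic energy at B3LYP-D3(BJ)/def2-SVP in the gas phase is 11.9 kcal/mol below the complex of the two partners, with C9-C3 at 2.43 Å (bond order 0.43), C2-C8 at 1.89 Å (0.72).

And what do C9-C3 and C2-C8 show at the close of the stretch? At 100% of that stretch the energy is -66.9 kcal/mol, with C9-C3 at 1.65 Å (bond order 0.92), C2-C8 at 1.52 Å (0.98). From the point at 100% of that stretch the energy has 12.3 kcal/mol yet to fall to the minimum at the product end of the path. In the calculation the step has a reaction energy that comes to -79.2 kcal/mol in electronic energy between the minima at the two ends of the path at B3LYP-D3(BJ)/def2-SVP in the gas phase.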